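Student: How do I judge a step like this one, where two molecules swap partners across four atoms?

Here is the problem as it is set. Take the reaction `C[C:5](O)=[O:3].C=[C:4](C)[N:7](N)N>>C=[C:4](C)[O:3][C@@:5](C)(O)[N:7](N)N`. How high is the barrier, and what kind of transition state does the step have? The RGD1 data set gives the saddle point and the energies: electronic energies at B3LYP-D3/TZVP in the gas phase, each side as the set optimised it, each molecule on its own. Ours, on the set's geometries, are the bond orders (Wiberg, IAO basis) and the IAO charges, at B3LYP-D3(BJ)/def2-SVP. The set assigned the saddle point to this reaction with a trained classifier, and it reports no path followed from it at a DFT level.

Begin with the drawn structures. In the reactants, O3 is double-bonded to C5 in the acid, and N7 is single-bonded to C4 in the other molecule. In the product, O3 sits between C4 and C5, and N7 is attached to C5. So C5-N7 forms, O3-C4 forms, and N7-C4 breaks, while C5-O3 drops to a single bond. The four reacting atoms close a ring of four atoms at the transition state.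

From the structures alone, the forecaster reasoned that so small a ring would give poor orbital overlap and a costly saddle point. It thought that the two amino groups on N7 should make it a loosely bound leaving group, and that this polar help would take something off the cost. The forecaster pictured the nitrogen as partly transferred, so it expected a long forming bond and a noticeably stretched breaking bond.

Now the height of the climb. The calculation gives a barrier above the separate reactants that comes to 50.8 kcal/mol. The blind forecast of 40.0 kcal/mol for the barrier was 10.8 kcal/mol too low. Across the whole step one finds a reaction energy that comes to 7.4 kcal/mol. The way back has a reverse barrier of 43.4 kcal/mol above the product.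

Next, the geometry of the ring. The optimised saddle point shows C5-N7 at 1.58 Å and O3-C4 at 1.79 Å and N7-C4 at 1.77 Å at the transition state. For the new bond to nitrogen, the forecast of 2.05 Å for C5-N7 was 0.47 Å too long. As to the bond that nitrogen gives up: the forecast of 1.95 Å for N7-C4 was 0.18 Å too long.

How far has each bond come? In terms of bond order, C5-N7 has made 81% of its change in bond order, and O3-C4 has made 49% of its change in bond order. For the breaking bond, N7-C4 has made 46% of its change in bond order. On average the three forming and breaking bonds stand at 58% of their change in bond order, and the saddle point is central.

In short: a barrier of 50.8 kcal/mol above the separate reactants at B3LYP-D3/TZVP; a central transition state.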